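Notes to self on `C[NH:6][C:2](=[O:9])[C@H:5](C)[CH:8]=O>>C[CH:5]=[C:2]=[O:9].C[NH:6][CH:8]=O`. Reading the drawn structure `C[NH:6][C:2](=[O:9])[C@H:5](C)[CH:8]=O`: C5 is the central carbon. It carries a methyl group, one hydrogen, the amide carbonyl carbon C2 and the aldehyde carbon C8. C2 is double-bonded to O9 and single-bonded to N6, and N6 carries a methyl group and one hydrogen. C8 has its own carbonyl oxygen and a hydrogen. The chain N6, C2, C5, C8 is the part that matters.

On the product side there are two fragments, `C[CH:5]=[C:2]=[O:9]` and `C[NH:6][CH:8]=O`. Comparing atom by atom: N6 ends up attached to C8, so N6-C8 forms. C5-C8 breaks, and N6-C2 breaks. C5-C2, drawn single in the reactant, rises to a double bond in the ketene fragment. The formyl group leaves C5 and lands on N6, while N6 lets go of C2. The methyl group on C5 and the methyl group on N6 stay where they are, and no hydrogen changes its partner. At the saddle point the reacting atoms N6, C2, C5 and C8 form a ring of four atoms.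

Bookkeeping: the saddle point and the minima on both sides were optimised at B3LYP-D3(BJ)/def2-SVP, and every other level is a single point on those same structures. Questions to keep open. How high is the barrier for this four-atom exchange? Which number does each of the other levels give for it? How far does each of them stand from the value of the geometry's own level? What does the dispersion term contribute?

Convention before any energy: the level is B3LYP-D3(BJ)/def2-SVP in the gas phase and the energies are given in electronic energy, unless something else is named; a barrier is counted from the minimum at the reactant end of the path.

For the height of the step, the calculation gives a barrier in electronic energy above the minimum at the reactant end of the path at B3LYP-D3(BJ)/def2-SVP in the gas phase that comes to 56.3 kcal/mol. With the dispersion term left off, it gives a barrier in electronic energy above the minimum at the reactant end of the path at B3LYP/def2-SVP//B3LYP-D3(BJ)/def2-SVP in the gas phase that comes to 57.8 kcal/mol. Next in line, the calculation gives a barrier in electronic energy above the minimum at the reactant end of the path at M06-2X/def2-TZVP//B3LYP-D3(BJ)/def2-SVP in the gas phase that comes to 56.4 kcal/mol. The remaining level yields a barrier in electronic energy above the minimum at the reactant end of the path at ωB97M-V/def2-TZVP//B3LYP-D3(BJ)/def2-SVP in the gas phase that comes to 57.9 kcal/mol.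

Now the energy difference between the two ends of the path, in the same order of levels. The calculation gives a 24.9 kcal/mol reaction energy in electronic energy between the minima at the two ends of the path at B3LYP-D3(BJ)/def2-SVP in the gas phase. After that comes a 23.9 kcal/mol reaction energy in electronic energy between the minima at the two ends of the path at B3LYP/def2-SVP//B3LYP-D3(BJ)/def2-SVP in the gas phase. Then the calculation finds a 23.5 kcal/mol reaction energy in electronic energy between the minima at the two ends of the path at M06-2X/def2-TZVP//B3LYP-D3(BJ)/def2-SVP in the gas phase, and finally a 24.8 kcal/mol reaction energy in electronic energy between the minima at the two ends of the path at ωB97M-V/def2-TZVP//B3LYP-D3(BJ)/def2-SVP in the gas phase.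

Last, the shifts in the barrier against the geometry's own level. For the dispersion term, at B3LYP-D3(BJ)/def2-SVP, in electronic energy, the D3(BJ) dispersion term lowers the barrier, counted from the minimum at the reactant end of the path, by 1.5 kcal/mol. As for the next level, going from B3LYP-D3(BJ)/def2-SVP to M06-2X/def2-TZVP//B3LYP-D3(BJ)/def2-SVP, in electronic energy in the gas phase, moves the barrier, counted from the minimum at the reactant end of the path, by 0.1 kcal/mol, which counts as about the same. And for the final one, going from B3LYP-D3(BJ)/def2-SVP to ωB97M-V/def2-TZVP//B3LYP-D3(BJ)/def2-SVP, in electronic energy in the gas phase, raises the barrier, counted from the minimum at the reactant end of the path, by 1.6 kcal/mol.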